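Let us start with the bonds that have to change in `COc1ccc([C:4]([CH2:7][O:5][CH:3]=[CH2:2])=[CH2:8])cc1>>COc1ccc([C:4](=[CH2:7])[CH2:8][CH2:2][CH:3]=[O:5])cc1`: C2-C8 forms and O5-C7 breaks. As drawn, from left to right, this step is a Claisen-type [3,3]-sigmatropic rearrangement of an allyl vinyl or allyl aryl ether, sulfide or amine. Reading the two structures side by side, we also see C3-O5 rise to a double bond, C2-C3 drop to a single bond, C7-C4 rise to a double bond and C4-C8 drop to a single bond. The methoxyphenyl group stands on C4 on both sides of the arrow. The reacting atoms are C2, C3, O5, C7, C4 and C8, and the calculation has them in a ring of six atoms at the saddle point, lying roughly as in the boat form of cyclohexane.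

So what is open? How high is this saddle point? When we say the barrier, which kind of energy do we mean? And where does the count begin?

We fix our ground rules on the board: unless something else is named, barriers are counted from the reactant at its lowest located minimum and given in electronic energy, in the gas phase, at ωB97M-V/def2-TZVP//B3LYP-D3(BJ)/def2-SVP. In those terms the calculation gives a barrier that comes to 34.8 kcal/mol above the reactant at its lowest located minimum, in electronic energy at ωB97M-V/def2-TZVP//B3LYP-D3(BJ)/def2-SVP in the gas phase.

Now we walk through the kinds of energy. Zero-point energy is the vibrational energy that a molecule keeps even in its lowest vibrational state. With zero-point energy included, we write a barrier that comes to 33.3 kcal/mol above the reactant at its lowest located minimum, in electronic energy with zero-point energy at ωB97M-V/def2-TZVP//B3LYP-D3(BJ)/def2-SVP in the gas phase. Enthalpy brings us to a barrier that comes to 33.0 kcal/mol above the reactant at its lowest located minimum, in enthalpy at ωB97M-V/def2-TZVP//B3LYP-D3(BJ)/def2-SVP in the gas phase. Free energy brings us to a barrier that comes to 34.3 kcal/mol above the reactant at its lowest located minimum, in free energy (harmonic, 1 atm) at ωB97M-V/def2-TZVP//B3LYP-D3(BJ)/def2-SVP in the gas phase. Looking at the geometry level on its own, going from electronic energy to free energy (harmonic, 1 atm) at B3LYP-D3(BJ)/def2-SVP in the gas phase moves the barrier, counted from the reactant at its lowest located minimum, by 0.5 kcal/mol: the two values count as about the same. The low modes get their own treatment in a barrier that comes to 33.9 kcal/mol above the reactant at its lowest located minimum, in free energy (low modes after Grimme, 1 atm) at ωB97M-V/def2-TZVP//B3LYP-D3(BJ)/def2-SVP in the gas phase. With the standard state changed, we have a barrier that comes to 34.3 kcal/mol above the reactant at its lowest located minimum, in free energy (harmonic, 1 M) at ωB97M-V/def2-TZVP//B3LYP-D3(BJ)/def2-SVP in the gas phase. The same change on the low-mode treatment gives a barrier that comes to 33.9 kcal/mol above the reactant at its lowest located minimum, in free energy (low modes after Grimme, 1 M) at ωB97M-V/def2-TZVP//B3LYP-D3(BJ)/def2-SVP in the gas phase.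

Then the starting point. The minimum at the reactant end of the path is a zero of its own, and from it we write a barrier that comes to 34.8 kcal/mol above the minimum at the reactant end of the path, in electronic energy at ωB97M-V/def2-TZVP//B3LYP-D3(BJ)/def2-SVP in the gas phase.

Where does the step lead? The step has a -17.3 kcal/mol reaction energy between the minima at the two ends of the path, in electronic energy at ωB97M-V/def2-TZVP//B3LYP-D3(BJ)/def2-SVP in the gas phase. The path has a -16.0 kcal/mol reaction energy between the minima at the two ends of the path, in electronic energy at B3LYP-D3(BJ)/def2-SVP in the gas phase.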